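On the left of `C[C:1][Cl:8].COC[SiH:6](C)C>>COC[Si:6](C)(C)[C@@H:1](C)[Cl:8]`, the carbene carbon C1 carries a methyl group and the chlorine Cl8, and the silicon Si6 carries a methoxymethyl group, two methyl groups and the hydrogen H6. The step drawn here, read from left to right, is an insertion of a singlet carbene into the Si-H bond of a hydrosilane. The carbene `C[C:1][Cl:8]` is chloro(methyl)carbene, and its C1 is two-coordinate, with no hydrogen on it. The silane `COC[SiH:6](C)C` is (methoxymethyl)dimethylsilane, in which H6 is the one hydrogen on Si6. The product `COC[Si:6](C)(C)[C@@H:1](C)[Cl:8]` is a single molecule, a chloroethyl silane. Two bonds are new on the product side: C1-Si6 joins the carbene carbon to the silicon, and C1-H6 puts the hydrogen on that same carbon. One bond is gone, Si6-H6. On the product side, C1 is a stereocentre bearing four different substituents, namely the silyl group, the methyl group, Cl8 and the former H6, and it is drawn with a single configuration. The class is one in which two molecules become one; for both reaction energies the reactant side's energy is taken off the product side's: a difference between the separate, relaxed molecules of the two sides; a single level serves throughout, B3LYP-D3(BJ)/def2-SVP in the gas phase, for geometries and harmonic frequencies too. This step's reaction energy is -95.4 kcal/mol in electronic energy and -89.7 kcal/mol with zero-point energy: a correction of +5.7 kcal/mol. Every vibration keeps some energy even at absolute zero, its zero-point energy; where two molecules join, part of their translation and rotation turns into new vibrations, which add to the product side's zero-point energy. Taking every class together, over 22,029 computed steps in which two molecules become one, none larger than 28 non-hydrogen atoms, the corrections have their median at +4.5 kcal/mol; +3.4 kcal/mol to +5.6 kcal/mol holds four in five; where no class is known, add 4.5 kcal/mol to the electronic reaction energy and keep a margin of 1.1 kcal/mol. That margin comes from the classes counted, most of them cycloadditions, and holds less often outside them. Within the class, over 39 counted steps, the correction has its median at +5.0 kcal/mol; +4.4 kcal/mol to +5.6 kcal/mol holds four of five; the step told here stands over that range. The class's rule gives a further step's reaction energy with zero-point energy as its electronic reaction energy plus 5.0 kcal/mol, give or take 0.6 kcal/mol (how far that range reaches from its median); it is the correction's spread that the margin measures: how accurate the reaction energy is at this level is another matter. This step by the coarser rule: -90.9 kcal/mol, against -89.7 kcal/mol from the calculation, a gap of 1.2 kcal/mol, outside that rule's margin of 1.1 kcal/mol. By the class's median, -95.4 kcal/mol plus 5.0 kcal/mol, the estimate for this step is -90.4 kcal/mol: a gap of 0.7 kcal/mol to the computed -89.7 kcal/mol, outside the class's margin of 0.6 kcal/mol; here the class's rule comes nearer.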